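`CC(=O)O/[CH:5]=[CH:6]\[CH:7]=[CH2:2].N#C/[CH:4]=[CH:3]/Cl`

Two carbon-carbon bonds have to be made: C2-C4 forms, and C5-C3 forms. No bond breaks outright. In the diene `CC(=O)O/[CH:5]=[CH:6]\[CH:7]=[CH2:2]` the atoms C5, C6, C7 and C2 make up the chain, with the acetoxy group on C5 and an unsubstituted methylene end at C2. In the alkene `N#C/[CH:4]=[CH:3]/Cl` the cyano group stands on C4 and the chlorine atom on C3. As the two ends are joined, C2-C7 drops to a single bond, C6-C5 drops to a single bond, and C4-C3 drops to a single bond, while C7-C6 rises to a double bond. The product `CC(=O)O[C@@H:5]1[CH:6]=[CH:7][CH2:2][C@H:4](C#N)[C@H:3]1Cl` is a cyclohexene that carries the acetoxy group, the chlorine atom and the cyano group on three neighbouring ring carbons.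

At the saddle point the reacting atoms form a ring of six atoms, and the approach is exo. The saddle point and the minima on both sides were optimised at B3LYP-D3(BJ)/def2-SVP in the gas phase; every other level enters as a single point on those structures. How high is the barrier, and by how much does its value differ when the same structures are evaluated at another level? On the convention, what follows is electronic energy at B3LYP-D3(BJ)/def2-SVP in the gas phase wherever nothing else is named, with each barrier counted from the separated molecules.

The shifts are taken from the geometry's own level. With the dispersion term left out of the level's name, going from B3LYP-D3(BJ)/def2-SVP to B3LYP/def2-SVP//B3LYP-D3(BJ)/def2-SVP, in electronic energy in the gas phase, raises the barrier, counted from the separated molecules, by 13.3 kcal/mol. With the other basis set, going from B3LYP-D3(BJ)/def2-SVP to B3LYP-D3(BJ)/def2-TZVP//B3LYP-D3(BJ)/def2-SVP, in electronic energy in the gas phase, raises the barrier, counted from the separated molecules, by 4.9 kcal/mol. Three levels of a different name remain. In the calculation, going from B3LYP-D3(BJ)/def2-SVP to M06-2X/6-31G(d)//B3LYP-D3(BJ)/def2-SVP, in electronic energy in the gas phase, raises the barrier, counted from the separated molecules, by 1.9 kcal/mol. Next, going from B3LYP-D3(BJ)/def2-SVP to PBE0-D3(BJ)/def2-SVP//B3LYP-D3(BJ)/def2-SVP, in electronic energy in the gas phase, lowers the barrier, counted from the separated molecules, by 1.6 kcal/mol. Finally, going from B3LYP-D3(BJ)/def2-SVP to ωB97M-V/def2-TZVP//B3LYP-D3(BJ)/def2-SVP, in electronic energy in the gas phase, raises the barrier, counted from the separated molecules, by 6.9 kcal/mol.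

What, then, are the barriers themselves? Read in the same order of levels, with the saddle point and the minima on both sides kept as optimised at B3LYP-D3(BJ)/def2-SVP, the barrier in electronic energy above the separated molecules in the gas phase comes to 12.6 kcal/mol at B3LYP-D3(BJ)/def2-SVP, 25.9 kcal/mol at B3LYP/def2-SVP, 17.6 kcal/mol at B3LYP-D3(BJ)/def2-TZVP, 14.5 kcal/mol at M06-2X/6-31G(d), 11.0 kcal/mol at PBE0-D3(BJ)/def2-SVP and 19.5 kcal/mol at ωB97M-V/def2-TZVP.

What of the energy of the whole step, from the two separate reactants to the cyclohexene? The optimised structures yield a reaction energy in electronic energy between the separate, relaxed molecules of the two sides at B3LYP-D3(BJ)/def2-SVP in the gas phase that comes to -45.1 kcal/mol. The single point with the dispersion term absent from its name has a reaction energy in electronic energy between the separate, relaxed molecules of the two sides at B3LYP/def2-SVP//B3LYP-D3(BJ)/def2-SVP in the gas phase that comes to -33.9 kcal/mol. The other basis set leads to a reaction energy in electronic energy between the separate, relaxed molecules of the two sides at B3LYP-D3(BJ)/def2-TZVP//B3LYP-D3(BJ)/def2-SVP in the gas phase that comes to -37.5 kcal/mol. The fourth level in the row returns a reaction energy in electronic energy between the separate, relaxed molecules of the two sides at M06-2X/6-31G(d)//B3LYP-D3(BJ)/def2-SVP in the gas phase that comes to -51.4 kcal/mol. The fifth has a reaction energy in electronic energy between the separate, relaxed molecules of the two sides at PBE0-D3(BJ)/def2-SVP//B3LYP-D3(BJ)/def2-SVP in the gas phase that comes to -54.1 kcal/mol. The sixth closes the row with a reaction energy in electronic energy between the separate, relaxed molecules of the two sides at ωB97M-V/def2-TZVP//B3LYP-D3(BJ)/def2-SVP in the gas phase that comes to -47.8 kcal/mol.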